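`C[C:2](=O)[C@@:8]1(C)[CH:7]=[CH:4][C:9](c2ccc(C#N)cc2)=[CH:1]1`

The bond to be made is C2-C7 and the bond to be broken is C2-C8, in the step `C[C:2](=O)[C@@:8]1(C)[CH:7]=[CH:4][C:9](c2ccc(C#N)cc2)=[CH:1]1>>C[C:2](=O)[C@@H:7]1[C:8](C)=[CH:1][C:9](c2ccc(C#N)cc2)=[CH:4]1`. The step drawn here, read from left to right, is a [1,5]-sigmatropic shift of an acyl group around a cyclopentadiene ring. The reactant `C[C:2](=O)[C@@:8]1(C)[CH:7]=[CH:4][C:9](c2ccc(C#N)cc2)=[CH:1]1` is built on a five-membered carbon ring. Going round that ring one meets C8, C7, C4, C9 and C1. C8 carries a methyl group and the acyl group, whose carbonyl carbon is C2; with its two ring neighbours that makes four carbon neighbours on C8. C9 carries a para-cyanophenyl group. C7 and C4 are joined by a double bond, and so are C9 and C1. C1 and C4 each carry one hydrogen in both structures. C7 stands next to C8 in the ring, so C2 passes from one ring atom to its neighbour. C2 keeps its oxygen and its methyl group on both sides of the arrow. In the product `C[C:2](=O)[C@H:7]1[CH:4]=[C:9](c2ccc(C#N)cc2)[CH:1]=[C:8]1C`, C7 holds C2, a hydrogen and its two ring neighbours, and C8 is left with three carbon neighbours, its methyl group among them. The methyl group stays on C8 and the para-cyanophenyl group stays on C9. As drawn, C8-C1 rises to a double bond and C4-C9 rises to a double bond, while C7-C4 drops to a single bond and C9-C1 drops to a single bond.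

The energy between these two structures is a matter for the calculation. What follows is electronic energy at B3LYP-D3(BJ)/def2-SVP in the gas phase wherever nothing else is named, with each barrier counted from the minimum at the reactant end of the path. By bond order is meant the Wiberg bond order in the IAO basis, by charge the IAO charge. The atoms to look at are C2, C7 and C8, with C2 the one shared by both changing bonds. 2% into the stretch of the path in which the bonds change, the electronic energy at B3LYP-D3(BJ)/def2-SVP in the gas phase stands at 4.9 kcal/mol above the minimum at the reactant end of the path; C2-C7 is 2.31 Å long (bond order 0.05), C2-C8 is 1.59 Å long (0.85). The path runs in one stage. Where does the transition state lie? The transition state comes at 48% of the stretch of the path in which the bonds change. How far have the bond changes come there? Judged by how far the bond changes have come, the transition state is central. How high does the path reach at that point? The calculation finds a barrier in electronic energy above the minimum at the reactant end of the path at B3LYP-D3(BJ)/def2-SVP in the gas phase that comes to 22.1 kcal/mol, alongside a barrier in electronic energy above the minimum at the reactant end of the path at ωB97M-V/def2-TZVP//B3LYP-D3(BJ)/def2-SVP in the gas phase that comes to 25.6 kcal/mol. The bonds to read beyond the transition state are again C2-C7 and C2-C8, both of them at C2. 97% into the stretch of the path in which the bonds change, the electronic energy at B3LYP-D3(BJ)/def2-SVP in the gas phase stands at 3.1 kcal/mol above the minimum at the reactant end of the path; C2-C7 is 1.58 Å long (bond order 0.87), C2-C8 is 2.36 Å long (0.04). At 97% of that stretch the path is not yet at its end: the energy there lies 6.3 kcal/mol above the minimum at the product end of the path. The calculation gives a reaction energy of -3.2 kcal/mol in electronic energy between the minima at the two ends of the path at B3LYP-D3(BJ)/def2-SVP in the gas phase.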